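`C[C:3]1(C)[CH:9]=[CH:2][CH:6]=[C:4](C2CC2)[S:5]1`

Two methyl groups sit on C3, and a cyclopropyl group sits on C4; these are the two ring carbons bonded to sulfur, as the drawing shows: `C[C:3]1(C)[CH:9]=[CH:2][CH:6]=[C:4](C2CC2)[S:5]1>>C[C:3](C)=[CH:9]/[CH:2]=[CH:6]\[C:4](C1CC1)=[S:5]`. The step drawn here, read from left to right, is a six-electron ring opening of a 2H-thiopyran, in which the bond from sulfur to the saturated ring carbon breaks, to an open-chain thiocarbonyl compound with a cis middle double bond.

On the left stands a six-membered ring of five carbons and one sulfur, with two double bonds in it. C3 is bonded to S5, to C9 and to its two methyl groups, while C9, C2 and C6 each carry one hydrogen. On the right stands an open chain of five carbons with sulfur at its end, and it holds three double bonds. One end of the chain is the carbon with the two methyl groups, and the other end is S5, now bonded to C4 alone. S5-C3 breaks, and the six-membered ring is gone with it. No new bond joins two atoms that were apart on the left. S5-C4 rises to a double bond, and this is the thiocarbonyl group. C3-C9 rises to a double bond at the far end of the chain, and C2-C6 rises to a double bond in the middle. C9-C2 drops to a single bond, and C6-C4 drops to a single bond.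

Both levels are run on one set of geometries, from B3LYP-D3(BJ)/def2-SVP; by reaction energy is meant the difference between the reactant and the product, each at its lowest located minimum; all energies are electronic energies in the gas phase. This step's reaction energy reads 10.0 kcal/mol at B3LYP-D3(BJ)/def2-SVP and 16.9 kcal/mol at ωB97M-V/def2-TZVP; that is a shift of +6.9 kcal/mol. Within the class, over 290 counted steps, shifts run from +3.8 kcal/mol to +7.0 kcal/mol in eight cases of ten, with a median of +5.6 kcal/mol; this step, one of those counted, lies inside that span. With a further step of this class in hand, its reaction energy at B3LYP-D3(BJ)/def2-SVP plus 5.6 kcal/mol stands for the one at ωB97M-V/def2-TZVP, usually to within 1.8 kcal/mol, that span's farthest reach from its median; the margin tells how well the one level can stand in for the other in this class, not how accurate either is. Worked on this step, 10.0 kcal/mol plus 5.6 kcal/mol makes 15.6 kcal/mol; at ωB97M-V/def2-TZVP the calculation gives 16.9 kcal/mol; 1.3 kcal/mol apart, inside the margin.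

How often such an estimate holds was counted on some computed cases of the class; for further cases it may hold less often.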